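`N#Cc1cccc([N:5]=[N+:3]=[N-:4])c1.C[C:2]([N+](=O)[O-])=[CH2:9]>>C[C@:2]1([N+](=O)[O-])[N:5](c2cccc(C#N)c2)[N:3]=[N:4][CH2:9]1`

`C[N:5]=[N+:3]=[N-:4].C[C:2]([N+](=O)[O-])=[CH2:9]>>C[N:5]1[N:3]=[N:4][CH2:9][C@:2]1(C)[N+](=O)[O-]`

The two reactions drawn here belong to one class: read from left to right, each is a 1,3-dipolar cycloaddition of an azide to an alkene.

The single change between the two structures is the group on N5: the 3-cyanophenyl member has a benzene ring there, joined to N5 through one ring carbon and bearing a cyano group at the meta position, and the methyl member has a methyl group. In each azide, three nitrogen atoms form a chain, N5, N3 and N4, with a formal positive charge on the central N3 and a formal negative charge on the terminal N4. The alkene partner is the same molecule in both members: C2 carries a methyl group and a nitro group, and C9 is the methylene end of the double bond. Two bonds form, N5-C2 and N4-C9, and no bond breaks as drawn. C2-C9 drops to a single bond, and N5-N3 drops to a single bond. The changed group stands directly on N5, an atom that gains a bond. The cyano group of the 3-cyanophenyl member stands on the ring, outside the reacting atoms. Each product is a triazoline, a five-membered ring of N5, N3, N4, C9 and C2 with a double bond between N3 and N4. In this ring, C2 keeps its methyl and nitro groups, and N5 keeps the group that differs between the members.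

Two barriers that lie 1.0 kcal/mol or less apart count as too close to call; both levels are asked on one set of geometries, optimised at B3LYP-D3(BJ)/def2-SVP; either member's barrier starts from the separated molecules; all barriers here are electronic energies in the gas phase. At B3LYP-D3(BJ)/def2-SVP the barrier is 11.0 kcal/mol for the 3-cyanophenyl member and 10.3 kcal/mol for the methyl member; with 0.7 kcal/mol between the two, the barriers are too close to call. At ωB97M-V/def2-TZVP one finds a barrier of 17.9 kcal/mol for the 3-cyanophenyl member and of 16.2 kcal/mol for the methyl member: the two lie 1.7 kcal/mol apart, and the methyl member has the lower barrier. Between B3LYP-D3(BJ)/def2-SVP and ωB97M-V/def2-TZVP the two barriers move by +6.9 kcal/mol (the 3-cyanophenyl member) and +5.9 kcal/mol (the methyl member): the gap (the methyl member's barrier less the 3-cyanophenyl member's) goes from -0.7 kcal/mol to -1.7 kcal/mol and so moves by 1.0 kcal/mol. Over 490 counted pairs, made of 505 reactions of this class, 6.2 kcal/mol is the median size of a barrier's move and 0.4 kcal/mol that of a gap's; eight of ten gaps move by 0.8 kcal/mol or less; the order that is called at B3LYP-D3(BJ)/def2-SVP, in 278 pairs, stands at ωB97M-V/def2-TZVP in 240, is turned round in none and is too close to call in 38; this pair is one of those counted. For a further pair of this class, the estimate of the gap at ωB97M-V/def2-TZVP is the gap at B3LYP-D3(BJ)/def2-SVP, to within 0.8 kcal/mol in eight cases of ten; against a gap's 0.4 kcal/mol, a barrier's own median move is 6.2 kcal/mol: twice as much or more; what is counted is how the change of level carries through a pair, not the error of either level. This pair's gap moves by 1.0 kcal/mol, beyond the 0.8 kcal/mol that eight of ten keep; too close to call at B3LYP-D3(BJ)/def2-SVP, the pair's order is called at ωB97M-V/def2-TZVP: the methyl member has the lower barrier.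

How often such an estimate holds was counted on some computed cases of the class; for further cases it may hold less often.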